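Notes to self on a pair of ring closures. Start with the drawn structures. The methyl member is `C[c:2]1[nH][n:9][c:3](O)[cH:4]1` and the hydrogen member is `O[c:3]1[n:9][nH][cH:2][cH:4]1`. Both are five-membered rings with two neighbouring nitrogens, a hydroxyl group on C3, and a hydrogen on C4. N9 is the ring nitrogen without a hydrogen, and it is bonded to C3. The step is `C[c:2]1[nH][n:9][c:3](O)[cH:4]1>>C[C@@:2]12N[N:9]1[C:3](O)=[CH:4]2` for one and `O[c:3]1[n:9][nH][cH:2][cH:4]1>>O[C:3]1=[CH:4][C@@H:2]2N[N:9]12` for the other. A new bond C2-N9 forms across the ring, and at the transition state C2 and N9 make a ring of three atoms with the NH nitrogen, while the reacting atoms C2, C4, C3 and N9 make the larger ring fused to it. The product is a fused bicycle with C2 as a bridgehead. The one thing that varies is the group on C2, an atom that itself takes on the new bond.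

What would one guess from this alone? The forecaster reasoned that C2 goes from a trigonal ring carbon to a tetrahedral bridgehead. It thought that a methyl group there would hand over some electron density to C2 on the way. It also reasoned that a methyl group should sit comfortably on a carbon that becomes tetrahedral. The forecaster expected some cost from pushing the methyl group toward N9 and the other nitrogen, but it judged that this cost would be outweighed. The forecaster assumed that N9 and the hydroxyl group on C3 would contribute nothing to the difference.

Before any energies, the convention: the level is ωB97M-V/def2-TZVP//B3LYP-D3(BJ)/def2-SVP in the gas phase and the energies are given in electronic energy, unless something else is named; a barrier is counted from the minimum at the reactant end of the path. For the change at C2 the calculation gives that the barrier in electronic energy above the minimum at the reactant end of the path at ωB97M-V/def2-TZVP//B3LYP-D3(BJ)/def2-SVP in the gas phase of the methyl member lies 6.2 kcal/mol below that of the hydrogen member. On the direction: the blind forecast that the methyl member would have the lower barrier holds: the barrier in electronic energy above the minimum at the reactant end of the path at ωB97M-V/def2-TZVP//B3LYP-D3(BJ)/def2-SVP in the gas phase for the hydrogen member, 101.1 kcal/mol, is higher than that for the methyl member, 94.9 kcal/mol. On the size: the blind forecast of 1.5 kcal/mol for the gap by which the methyl member would lie below the other, both barriers taken in electronic energy above the minimum at the reactant end of the path at ωB97M-V/def2-TZVP//B3LYP-D3(BJ)/def2-SVP in the gas phase, came out 4.7 kcal/mol too small.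

Now the transition states. One definition is needed: by bond order is meant the Wiberg bond order in the IAO basis, at B3LYP-D3(BJ)/def2-SVP. The group stands on C2. The new bond to N9 is the one to ask about, and by the calculation the share of its change in bond order that N9-C2 has made at the transition state of the hydrogen member, 32%, and the share of its change in bond order that C2-N9 has made at the transition state of the methyl member, 34%, are about the same. On the position along the path, the calculation finds that the transition state is early in both members. Where does the step end? According to the calculation, the reaction energy in electronic energy between the minima at the two ends of the path at ωB97M-V/def2-TZVP//B3LYP-D3(BJ)/def2-SVP in the gas phase for the hydrogen member, 79.5 kcal/mol, is higher than that for the methyl member, 76.9 kcal/mol.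

As a cross-check on the geometry's own level, the calculation gives a barrier of 100.8 kcal/mol in electronic energy above the minimum at the reactant end of the path at B3LYP-D3(BJ)/def2-SVP in the gas phase for the methyl member. The counterpart from the calculation is a barrier of 106.7 kcal/mol in electronic energy above the minimum at the reactant end of the path at B3LYP-D3(BJ)/def2-SVP in the gas phase for the hydrogen member.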